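Exam question: follow the step `C[Si](C)(C)C[C:2]#[C:3][C@H:6](C)[O:5][S:7]C>>C[Si](C)(C)C[C:2]([S@:7](C)=[O:5])=[C:3]=[CH:6]C` from its reactant end to its product end, and say how high its barrier is and where its transition state lies.

In the reactant, C6 carries a methyl group, a hydrogen and O5, and it is joined to C3. O5 is bonded to S7, and S7 carries a methyl group. C3 is triple-bonded to C2, and C2 carries a trimethylsilylmethyl group. In the drawn product, S7 sits on C2 and O5 sits on S7 alone. So C2-S7 forms and C6-O5 breaks, while C2-C3 drops to a double bond, C3-C6 rises to a double bond and O5-S7 rises to a double bond. At the transition state the reacting atoms C2, C3, C6, O5 and S7 form a ring of five atoms.

The step drawn here, read from left to right, is a [2,3]-sigmatropic rearrangement of a propargylic sulfenate to an allenyl sulfoxide.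

The forecaster reasoned that the methyl group on C6 would help that carbon tolerate the loss of oxygen. The silylmethyl group on C2 should stabilise positive character at that carbon. The forecaster concluded that C6-O5 would change before C2-S7. The ring of reacting atoms should keep the fragments together, so the forecaster expected a path in one stage with no intermediate. The forecaster pictured the transition state as central. The forecaster argued that the bonds traded would give a strong driving force, and it estimated the barrier from that.

Here the level is B3LYP-D3(BJ)/def2-SVP in the gas phase, energies are told in electronic energy and a barrier is measured from the minimum at the reactant end of the path, save where something else is named. Bond orders are Wiberg bond orders in the IAO basis.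

The atoms to look at on the way up are C2, S7, C6 and O5: at 25% of the stretch of the path in which the bonds change, the electronic energy at B3LYP-D3(BJ)/def2-SVP in the gas phase is 18.2 kcal/mol above the minimum at the reactant end of the path, with C2-S7 at 2.58 Å (bond order 0.15), C6-O5 at 1.70 Å (0.68).

Where does the transition state lie? 47% of the stretch of the path in which the bonds change lies before the transition state. For its position, the blind forecast that the transition state would be central holds: the two forming and breaking bonds have made 53% of their change in bond order at the transition state, on average: by that measure (under 40% early, over 60% late) it is central; where it lies on the way, in per cent of the stretch, is another measure.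

How high is the barrier? The climb comes out as a 24.7 kcal/mol barrier at ωB97M-V/def2-TZVP//B3LYP-D3(BJ)/def2-SVP in the gas phase, in electronic energy, above the minimum at the reactant end of the path. The path's own profile has a 22.8 kcal/mol barrier at B3LYP-D3(BJ)/def2-SVP in the gas phase, in electronic energy, above the minimum at the reactant end of the path. The blind forecast of 20.0 kcal/mol for the barrier in electronic energy above the minimum at the reactant end of the path at B3LYP-D3(BJ)/def2-SVP in the gas phase turned out 2.8 kcal/mol too low.

Which of C6-O5 and C2-S7 changes first? The blind forecast that C6-O5 would change before C2-S7 along the path has the numbers leaning in its favour: the bond orders given here put C6-O5 ahead, though not by enough on every measure for a firm call. On the form of the path, the forecast that the path would run in one stage holds: along the path the bonds change in one stage.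

On the way down, C2, S7, C6 and O5 are the atoms to look at again: at 98% of the stretch of the path in which the bonds change, the electronic energy at B3LYP-D3(BJ)/def2-SVP in the gas phase is 14.1 kcal/mol above the minimum at the reactant end of the path, with C2-S7 at 1.91 Å (bond order 0.73), C6-O5 at 2.68 Å (0.05).

From the point at 98% of that stretch the energy has 3.8 kcal/mol yet to fall to the minimum at the product end of the path. The calculation gives a 10.3 kcal/mol reaction energy at B3LYP-D3(BJ)/def2-SVP in the gas phase, in electronic energy, between the minima at the two ends of the path. The def2-SVP basis is too small for the bonds of oxidised sulfur. On the same geometries the more reliable ωB97M-V/def2-TZVP gives this step a reaction energy of +2.6 kcal/mol. By experiment this kind of rearrangement runs downhill, even where a calculation makes it uphill: in solution, propargylic sulfenates as a rule turn wholly into the allenyl sulfoxides.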